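`CC(=O)OC[C:2](=[O:6])[CH2:7][B:3]1OCCCO1`

The methylene carbon C7 of the reactant stands between two groups: the ketone carbonyl, with carbon C2 and oxygen O6, and the boron atom B3. C7 also carries two hydrogen atoms. B3 has three neighbours, C7 and two ring oxygen atoms, and carries no formal charge. Its ring has six members: boron, the two oxygen atoms and a chain of three methylene groups. Besides O6 and C7, C2 bears a methylene group whose oxygen atom carries the acetyl group of an ester. The reaction as drawn is `CC(=O)OC[C:2](=[O:6])[CH2:7][B:3]1OCCCO1>>CC(=O)OC[C:2]([O:6][B:3]1OCCCO1)=[CH2:7]`. As drawn, from left to right, this step is a 1,3-shift of boron from carbon to oxygen in an alpha-boryl ketone. The bond B3-O6 forms and B3-C7 breaks. C7-C2 rises to a double bond, and C2-O6 drops to a single bond. In the product `[CH2:7]=[C:2](COC(C)=O)[O:6][B:3]1OCCCO1`, B3 bears three oxygen atoms and C7 is a terminal methylene end of the new carbon-carbon double bond. The two barriers are taken from the reactant at its lowest located minimum; one level serves throughout, B3LYP-D3(BJ)/def2-SVP in the gas phase, for geometries and harmonic frequencies too; in this class one molecule passes through the saddle point. No vibration is ever at rest; what all of them keep at absolute zero is the zero-point energy, and its change enters the barrier. The correction of -2.0 kcal/mol carries this step's electronic barrier, 34.0 kcal/mol, to the barrier with zero-point energy, 32.0 kcal/mol. Among 88 steps of this class the correction runs from -2.0 kcal/mol to -0.1 kcal/mol in four cases of five, with -1.4 kcal/mol as its median; the step told here lies at the lower end of that range. Once 1.4 kcal/mol was taken off, the electronic barrier came within the margin, 1.3 kcal/mol, of the barrier with zero-point energy in at least four of five counted steps; estimate a further step likewise. The rule's answer for this step is 32.6 kcal/mol, the calculated barrier 32.0 kcal/mol; they part by 0.6 kcal/mol: inside the margin.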